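The bond to be made in `CS[C:6](=[S:7])[O:4][c:9]1ccc(OC(C)C)cc1>>CS[C:6]([S:7][c:9]1ccc(OC(C)C)cc1)=[O:4]` is C9-S7, and the bond to be broken is C9-O4. The step drawn here, read from left to right, is a 1,3 shift of an aryl group from oxygen to sulfur in O-aryl thiono compounds. C9 is a carbon of the benzene ring, and the ring carbon opposite it carries the isopropoxy group. O4 and S7 are both attached to C6, which also bears the methylthio group, so the aryl group moves between two atoms on the same carbon. The drawing demands a further change at that centre: C6-S7 drops to a single bond and O4-C6 rises to a double bond, so the thiocarbonyl group of the reactant ends as a carbonyl group.

Does an intermediate lie between the two structures? On that point, the path has a single stage. The saddle point has a single imaginary frequency of 573i cm-1. Which bonds stretch in this motion? In the calculation, C9-S7 makes up 26% of the stretching of the two forming and breaking bonds in the imaginary mode, and C9-O4 makes up 74% of the stretching of the two forming and breaking bonds in the imaginary mode.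

What are the distances at the saddle point? The optimised structure has lengths of 2.34 Å for C9-S7 and 1.90 Å for C9-O4 at the transition state. The two ends of the path supply the references, with a C9-O4 distance of 1.40 Å at the reactant end of the path and a C9-S7 distance of 1.78 Å at the product end of the path.

For the analysis that comes next, charges are IAO charges and bond orders are Wiberg bond orders in the IAO basis, at B3LYP-D3(BJ)/def2-SVP. How far has each bond come? The saddle point carries a bond order of 0.50 for C9-S7 at the transition state and a bond order of 0.40 for C9-O4. On the scale between the two ends, C9-S7 stands at 50% of its change in bond order, and C9-O4 stands at 57% of its change in bond order. At C6, the same structure has a bond order of 1.44 for O4-C6 and a bond order of 1.33 for C6-S7. Where between reactant and product does this point lie? The two forming and breaking bonds have made 53% of their change in bond order on average, with a synchronicity of 0.93 at the transition state. This is a central transition state.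

What happens to the charge on the two atoms that exchange the aryl group? The departing oxygen appears as O4 with a charge of -0.29 e at the reactant end of the path and O4 with a charge of -0.38 e at the transition state. The arriving sulfur appears as S7 with a charge of -0.16 e at the reactant end of the path and S7 with a charge of -0.06 e at the transition state.

How high is the climb to this saddle point? For the energies, unless something else is named, an energy here is an electronic energy at B3LYP-D3(BJ)/def2-TZVP on geometries from B3LYP-D3(BJ)/def2-SVP in the gas phase and a barrier is counted from the minimum at the reactant end of the path. The calculation gives a 40.0 kcal/mol barrier in electronic energy above the minimum at the reactant end of the path at B3LYP-D3(BJ)/def2-TZVP//B3LYP-D3(BJ)/def2-SVP in the gas phase. Level after level on the same structures (the saddle point and the minima on both sides, from B3LYP-D3(BJ)/def2-SVP), the barrier in electronic energy above the minimum at the reactant end of the path in the gas phase reads 42.3 kcal/mol at B3LYP-D3(BJ)/def2-SVP, 41.4 kcal/mol at B3LYP-D3(BJ)/6-31G(d), 46.0 kcal/mol at M06-2X/6-311+G(d,p), 44.1 kcal/mol at ωB97X-D/6-311+G(d,p) and 40.0 kcal/mol at B3LYP-D3(BJ)/def2-TZVP. Does a surrounding medium alter this picture? In one continuum treatment, the barrier, counted from the reactant at its lowest located minimum, rises by 1.1 kcal/mol on the way from the gas phase into the SMD (solvation model based on density) continuum model of acetonitrile, at B3LYP-D3(BJ)/def2-SVP, in electronic energy. In another, the barrier, counted from the reactant at its lowest located minimum, moves by 0.6 kcal/mol on the way from the gas phase into the SMD (solvation model based on density) continuum model of toluene, at B3LYP-D3(BJ)/def2-SVP, in electronic energy: the two values count as about the same. Where does the step end? Its two minima are separated by a reaction energy that comes to -16.8 kcal/mol in electronic energy between the minima at the two ends of the path at B3LYP-D3(BJ)/def2-TZVP//B3LYP-D3(BJ)/def2-SVP in the gas phase.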